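`[H]/N=[C:4](C)\[C:9]([OH:6])=[C:1](/O)C=C`

Read the drawing for two bonds, C1-C4 to be made and C9-C4 to be broken: `[H]/N=[C:4](C)\[C:9]([OH:6])=[C:1](/O)C=C>>[H]/N=[C:4](/C)[C:1](O)(C=C)/[C-:9]=[O+:6]\[H]`. A carbon-carbon bond forms, a carbon-carbon bond breaks, a carbon-oxygen single bond becomes a double bond and a carbon-carbon double bond becomes a single bond: this pattern the step shares with the other members of its class, steps that start from one molecule, all from a public data set, all recomputed at one level. Of a structure only the changing bonds, and which of them have an atom in common, decide on membership; 10 non-hydrogen atoms is the largest member's size.

The reactant is a single open-chain molecule with six carbons in a row. At its centre stands the double bond between C9 and C1, and each of these two carbons bears a hydroxyl group, the one on C9 being O6. C1 also carries a vinyl group. C9 also carries C4, an imine carbon with a hydrogen on its nitrogen and a methyl group as its remaining substituent. No atom in this molecule carries a formal charge.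

In the step, C4 exchanges C9 for C1 as its carbon partner: C1-C4 forms and C9-C4 breaks. C9-O6 rises to a double bond, and C9-C1 drops to a single bond. At the saddle point C1, C4 and C9 form a ring of three atoms, and O6 lies outside it.

The new skeleton is branched at C1, which now bears four substituents: its hydroxyl group, the vinyl group, C4 and C9. C9 is bonded to C1 and O6 alone and has a formal negative charge, and O6, with its hydrogen, has a formal positive charge.

One level throughout, B3LYP-D3(BJ)/def2-SVP, gas phase, geometries and harmonic frequencies included; in this class one molecule passes through the saddle point; each barrier is taken from the minimum at the reactant end of the path. Vibrations keep half a quantum each even at absolute zero: the zero-point energy; its change on the way to the saddle point goes into the barrier. With zero-point energy the barrier of this step reads 71.0 kcal/mol, in electronic energy 73.3 kcal/mol: they differ by the correction, -2.3 kcal/mol. Over 65 counted steps of the class: a median correction of -1.9 kcal/mol, -2.5 kcal/mol to -1.4 kcal/mol for four in five; this step's correction lies inside that range. A margin of 0.6 kcal/mol around the electronic barrier less 1.9 kcal/mol took in at least four in five of these steps: keep it for a further step. On this step the rule predicts 71.4 kcal/mol, the calculation finds 71.0 kcal/mol, 0.4 kcal/mol away, inside the margin.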